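I read the drawing: `Cl[C:5](=[CH2:8])[CH:2]=[O:7].C[C:6](c1ccccc1)=[CH2:3]>>C[C@@:6]1(c2ccccc2)[O:7][CH:2]=[C:5](Cl)[CH2:8][CH2:3]1`. C5 carries a chlorine. It is double-bonded to C8, a methylene end, and single-bonded to C2, the aldehyde carbon, which is double-bonded to O7. C6 carries a methyl group and a phenyl group. It is double-bonded to C3, the other methylene end.

As drawn, from left to right, this step is a hetero-Diels-Alder reaction of a heterodiene with an alkene.

I commit to the bookkeeping. C8-C3 forms and O7-C6 forms, so two bonds are new. C5-C2 rises to a double bond. C8-C5, C2-O7 and C3-C6 each drop to a single bond. The product has a ring of six atoms: C6, O7, C2, C5, C8 and C3.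

What would someone say from the structures alone? The forecaster reasoned that the chlorine and the carbonyl would make the heterodiene poor in electrons. It reasoned that phenyl and methyl would make the alkene rich in electrons and would stabilise positive charge at C6. That polarisation should lower the barrier. The forecaster expected the meeting of two methylene ends to keep the cost down. Against this, a new quaternary carbon at C6 should cost something. The phenyl group should also rotate out of conjugation at a cost. The forecaster expected the change of two pi bonds into two sigma bonds to release energy. It expected the quaternary centre, the lost phenyl conjugation and the lost conjugated enal to trim that release.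

I need an energy now, so I fix the convention. The level is ωB97M-V/def2-TZVP//B3LYP-D3(BJ)/def2-SVP in the gas phase, the energies are given in electronic energy and a barrier is counted from the separated molecules, unless something else is named.

The calculation finds a barrier of 16.0 kcal/mol at ωB97M-V/def2-TZVP//B3LYP-D3(BJ)/def2-SVP in the gas phase, in electronic energy, above the separated molecules. On the height of the saddle point, the blind forecast of 21.0 kcal/mol for the barrier in electronic energy above the separated molecules at ωB97M-V/def2-TZVP//B3LYP-D3(BJ)/def2-SVP in the gas phase was 5.0 kcal/mol too high.

I stay at this saddle point and change the kind of energy, one term at a time. With zero-point energy I arrive at a barrier of 17.8 kcal/mol at ωB97M-V/def2-TZVP//B3LYP-D3(BJ)/def2-SVP in the gas phase, in electronic energy with zero-point energy, above the separated molecules. Enthalpy comes next, at a barrier of 17.3 kcal/mol at ωB97M-V/def2-TZVP//B3LYP-D3(BJ)/def2-SVP in the gas phase, in enthalpy, above the separated molecules. Harmonic free energy brings me to a barrier of 31.2 kcal/mol at ωB97M-V/def2-TZVP//B3LYP-D3(BJ)/def2-SVP in the gas phase, in free energy (harmonic, 1 atm), above the separated molecules. Low modes after Grimme bring me to a barrier of 31.8 kcal/mol at ωB97M-V/def2-TZVP//B3LYP-D3(BJ)/def2-SVP in the gas phase, in free energy (low modes after Grimme, 1 atm), above the separated molecules.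

The standard state fixes the pressure or the concentration at which each molecule is counted, and for dissolved species it is a fixed molar concentration. At the molar standard state, the harmonic treatment stands at a barrier of 29.3 kcal/mol at ωB97M-V/def2-TZVP//B3LYP-D3(BJ)/def2-SVP in the gas phase, in free energy (harmonic, 1 M), above the separated molecules. With low modes after Grimme, the same state gives a barrier of 29.9 kcal/mol at ωB97M-V/def2-TZVP//B3LYP-D3(BJ)/def2-SVP in the gas phase, in free energy (low modes after Grimme, 1 M), above the separated molecules.

Now I ask where the step leads. The step has a reaction energy of -26.3 kcal/mol at ωB97M-V/def2-TZVP//B3LYP-D3(BJ)/def2-SVP in the gas phase, in electronic energy, between the minima at the two ends of the path. The same path has a reaction energy of -23.1 kcal/mol at B3LYP-D3(BJ)/def2-SVP in the gas phase, in electronic energy, between the minima at the two ends of the path. The two sides have a reaction energy of -34.2 kcal/mol at ωB97M-V/def2-TZVP//B3LYP-D3(BJ)/def2-SVP in the gas phase, in electronic energy, between the separate, relaxed molecules of the two sides. The blind forecast of -19.0 kcal/mol for the reaction energy in electronic energy between the separate, relaxed molecules of the two sides at ωB97M-V/def2-TZVP//B3LYP-D3(BJ)/def2-SVP in the gas phase was 15.2 kcal/mol too high.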